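Look with me at the bonds that have to go. In `CC(C)(C)[C@H:3]1[CH:9]=[CH:1][CH2:4][O:7][C:6]1=O` the bond C3-C6 breaks and the bond C4-O7 breaks. You can read the rest off the drawing. C3-C9 rises to a double bond. C1-C4 rises to a double bond. O7-C6 rises to a double bond. C9-C1 drops to a single bond. What leaves the ring? C6 and O7, with the carbonyl oxygen already on C6, depart as `O=C=O`. What stays? The four carbons C3, C9, C1 and C4 form the open chain `[CH2:4]=[CH:1]/[CH:9]=[CH:3]/C(C)(C)C`, with the tert-butyl group still on C3. The ring you started from has six members, and there is only one reactant molecule.

Now the questions. How high is the climb to the saddle point? From where do you count it? What does another level of theory make of the same geometries? What does a surrounding medium do?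

You need a convention before you hear any energy: barriers are counted from the reactant at its lowest located minimum; unless something else is named they are given in electronic energy, in the gas phase, at ωB97M-V/def2-TZVP//B3LYP-D3(BJ)/def2-SVP. On that convention the calculation finds a barrier in electronic energy above the reactant at its lowest located minimum at ωB97M-V/def2-TZVP//B3LYP-D3(BJ)/def2-SVP in the gas phase that comes to 46.0 kcal/mol.

Is there a second starting point? Yes, the path itself ends in a minimum on the reactant side, and counting from there you get a barrier in electronic energy above the minimum at the reactant end of the path at ωB97M-V/def2-TZVP//B3LYP-D3(BJ)/def2-SVP in the gas phase that comes to 43.9 kcal/mol.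

Next, keep the structures and change the level: on the geometries optimised at B3LYP-D3(BJ)/def2-SVP, the saddle point's and those of the minima on both sides, the barrier in electronic energy above the reactant at its lowest located minimum in the gas phase comes to 40.6 kcal/mol at B3LYP-D3(BJ)/def2-SVP, 45.5 kcal/mol at PBE0-D3(BJ)/def2-SVP, 44.4 kcal/mol at ωB97X-D/6-311+G(d,p), 48.0 kcal/mol at ωB97X-D/def2-SVP and 46.0 kcal/mol at ωB97M-V/def2-TZVP. You can also take each one against the geometry's own level. Going from B3LYP-D3(BJ)/def2-SVP to PBE0-D3(BJ)/def2-SVP//B3LYP-D3(BJ)/def2-SVP, in electronic energy in the gas phase, raises the barrier, counted from the reactant at its lowest located minimum, by 5.0 kcal/mol. Going from B3LYP-D3(BJ)/def2-SVP to ωB97X-D/6-311+G(d,p)//B3LYP-D3(BJ)/def2-SVP, in electronic energy in the gas phase, raises the barrier, counted from the reactant at its lowest located minimum, by 3.8 kcal/mol. Going from B3LYP-D3(BJ)/def2-SVP to ωB97X-D/def2-SVP//B3LYP-D3(BJ)/def2-SVP, in electronic energy in the gas phase, raises the barrier, counted from the reactant at its lowest located minimum, by 7.5 kcal/mol.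

Finally, what about the medium? Take acetonitrile in its two models. Going from the gas phase to a conductor-like polarizable continuum model of acetonitrile at B3LYP-D3(BJ)/def2-SVP, in electronic energy, lowers the barrier, counted from the reactant at its lowest located minimum, by 1.3 kcal/mol. Going from the gas phase to the SMD (solvation model based on density) continuum model of acetonitrile at B3LYP-D3(BJ)/def2-SVP, in electronic energy, moves the barrier, counted from the reactant at its lowest located minimum, by 0.8 kcal/mol, which counts as about the same. And toluene? Going from the gas phase to a conductor-like polarizable continuum model of toluene at B3LYP-D3(BJ)/def2-SVP, in electronic energy, moves the barrier, counted from the reactant at its lowest located minimum, by 0.6 kcal/mol, which counts as about the same. Going from the gas phase to the SMD (solvation model based on density) continuum model of toluene at B3LYP-D3(BJ)/def2-SVP, in electronic energy, moves the barrier, counted from the reactant at its lowest located minimum, by 0.0 kcal/mol, which counts as about the same.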